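`c1cncc([C:5]([CH:10]=[C:4]=[O:6])=[O:9])c1.CS(=O)(=O)/[N:8]=[CH:1]/C>>CS(=O)(=O)[N:8]1[C:4](=[O:6])[CH:10]=[C:5](c2cccnc2)[O:9][C@H:1]1C`

`c1cc([C:5]([CH:10]=[C:4]=[O:6])=[O:9])co1.CS(=O)(=O)/[N:8]=[CH:1]/C>>CS(=O)(=O)[N:8]1[C:4](=[O:6])[CH:10]=[C:5](c2ccoc2)[O:9][C@H:1]1C`

The two reactions shown share their class: either one, taken from left to right as drawn, is a [4+2] cycloaddition of an alpha-oxoketene with an imine to a 2,3-dihydro-1,3-oxazin-4-one.

What stays the same in both: the left-hand side always holds the same imine, with a methyl group on C1 and a methylsulfonyl group on N8, and an alpha-oxoketene chain, O9=C5, C10, C4=O6. The two members differ in what hangs on C5. The 3-pyridyl member has the 3-pyridyl group there, and the 3-furyl member has the 3-furyl group.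

Each right-hand side is one molecule, where the two left-hand molecules have become joined through a new six-membered ring. Its ring atoms, in sequence, are N8, C4, C10, C5, O9 and C1.

The same bond changes apply to both members. O9-C1 forms, and C4-N8 forms. C5-C10 rises to a double bond. O9-C5 drops to a single bond, C10-C4 drops to a single bond, and C1-N8 drops to a single bond. As drawn, no pair of atoms bonded on the left-hand side is unbonded on the right-hand side.

The changed group is bonded to C5 on both sides, through a ring carbon. C5 is thus an atom whose bonds change, though it takes part in neither new bond. O9, which carries one of the new bonds, is its neighbour. The ring nitrogen of the 3-pyridyl group and the ring oxygen of the 3-furyl group sit further off, each separated from the attachment carbon by one ring carbon.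

A reaction energy is, for both members, the difference between the separate, relaxed molecules of the two sides, left-hand side subtracted from right-hand side; reactants and products keep the structures optimised at B3LYP-D3(BJ)/def2-SVP, at whichever level their energy is computed; lower means more negative or less positive, and a lower member is named only where the two differ by more than 1.0 kcal/mol; the four reaction energies are electronic energies, computed for the gas phase.

The 3-pyridyl member has a reaction energy of -29.4 kcal/mol at B3LYP/def2-SVP, the 3-furyl member one of -30.6 kcal/mol; the difference comes to 1.2 kcal/mol, and the lower value belongs to the 3-furyl member.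

At B3LYP-D3(BJ)/def2-SVP the reaction energy of the 3-pyridyl member is -39.4 kcal/mol and that of the 3-furyl member -40.4 kcal/mol; the two differ by 1.0 kcal/mol: too close to call.

The difference, the 3-furyl member's reaction energy less the 3-pyridyl member's, is itself a reaction energy: that of a formal exchange, the 3-furyl member's reaction run forwards and the 3-pyridyl member's run backwards.

On going from B3LYP/def2-SVP to B3LYP-D3(BJ)/def2-SVP the reaction energy of the 3-pyridyl member shifts by -10.0 kcal/mol, the one of the 3-furyl member by -9.8 kcal/mol; that takes the difference from -1.2 kcal/mol to -1.0 kcal/mol: a change of 0.2 kcal/mol.

Within the class (40 counted pairs from 35 reactions), one reaction energy shifts by 10.1 kcal/mol and a pair's difference by 0.6 kcal/mol (median sizes); in eight pairs out of ten the difference changes by 1.1 kcal/mol at most; a lower member is named at B3LYP/def2-SVP in 30 pairs; at B3LYP-D3(BJ)/def2-SVP that member stays lower in 27, gives way in none, and the call is too close in 3; this pair is part of that count.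

If a further pair from the class is to be judged, the difference at B3LYP/def2-SVP is kept as the estimate at B3LYP-D3(BJ)/def2-SVP, with 1.1 kcal/mol either way covering eight cases out of ten; the lower member stays the lower in 27 of 30 pairs that can be ranked; the 0.6 kcal/mol of a difference compares with 10.1 kcal/mol for a reaction energy on its own: at least double; the accuracy of either level is not what these counts test.

This pair's own difference changes by 0.2 kcal/mol between the two settings, within the rule's 1.1 kcal/mol; the 3-furyl member lies lower at B3LYP/def2-SVP, while at B3LYP-D3(BJ)/def2-SVP no lower member can be named.

How often such an estimate holds was counted on some computed cases of the class; for further cases it may hold less often.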